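The question is this: for the step `[CH:1]#[N+:5][O-:8].CC[C:9]#[C:4]C(=O)OC>>CC[c:9]1[o:8][n:5][cH:1][c:4]1C(=O)OC`, what gap lies between the barriers from two kinds of calculation, and what is to be allowed for on a next step of its class?

In `[CH:1]#[N+:5][O-:8]`, C1 carries one hydrogen and no other group, while N5, with the formal positive charge, stands between C1 and O8, which has the formal negative charge. In `CC[C:9]#[C:4]C(=O)OC`, an ethyl group sits on C9 and a methyl ester group sits on C4, its carbonyl carbon bonded directly to C4. Both alkyne carbons carry a substituent, so neither bears a hydrogen. As drawn, from left to right, this step is a 1,3-dipolar cycloaddition of a nitrile oxide to an alkyne.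

The nitrile oxide is an open chain of C1, N5 and O8, with a triple bond C1-N5 and a single bond N5-O8 as drawn. The alkyne is also an open chain, and its triple bond is C4-C9. The two ends of the nitrile oxide chain meet the two alkyne carbons: C1 meets C4, the carbon with the ester group, and O8 meets C9, the carbon with the ethyl group. Two bonds form in the same step: C1-C4 forms and O8-C9 forms. C1-N5 drops to a double bond in the drawn product, and C4-C9 drops to a double bond as well. N5-O8 is drawn as a single bond on both sides. At the saddle point the reacting atoms form a ring of five atoms.

The product is new in its five-membered ring, closed by the two new bonds, and it has no formal charges. In it C1 keeps its hydrogen, C4 bears the ester group, C9 bears the ethyl group, and N5 and O8 carry no substituent.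

The geometries come from B3LYP-D3(BJ)/def2-SVP; the barriers, electronic energies in the gas phase, count from the separated molecules. At M06-2X/def2-TZVP this step's barrier is 15.9 kcal/mol, at ωB97M-V/def2-TZVP 13.7 kcal/mol: a move by -2.2 kcal/mol. Among the 107 steps of its class computed alike the median move is -2.9 kcal/mol; between -3.8 kcal/mol and -1.5 kcal/mol lie eight of ten: this step lies inside that span. The barrier at M06-2X/def2-TZVP with the class's median added came within 1.4 kcal/mol of the barrier at ωB97M-V/def2-TZVP in eight of ten or more of these steps: allow for as much on a next step of the class. This step's own sum, 13.0 kcal/mol, misses its barrier at ωB97M-V/def2-TZVP by 0.7 kcal/mol: within the allowance.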